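`Fc1cc(F)cc(/[CH:4]=[CH:8]\[CH2:6][O:9][C:7](C(F)(F)F)=[NH:3])c1`

The ring of atoms in which the bonds change has six atoms at the saddle point, arranged as a chair: N3, C7, O9, C6, C8 and C4 in the reaction `Fc1cc(F)cc(/[CH:4]=[CH:8]\[CH2:6][O:9][C:7](C(F)(F)F)=[NH:3])c1>>Fc1cc(F)cc([C@@H:4]([NH:3][C:7](C(F)(F)F)=[O:9])[CH:8]=[CH2:6])c1`. As drawn, from left to right, this step is a [3,3]-sigmatropic rearrangement of an allylic imidate to an amide (the Overman type). The starting molecule is `[NH:3]=[C:7]([O:9][CH2:6]/[CH:8]=[CH:4]\c1cc(F)cc(F)c1)C(F)(F)F`. Its C7 carries a trifluoromethyl group, a double bond to N3 and a single bond to O9, and N3 bears one hydrogen. O9 is bonded to C6, a methylene carbon, which is joined to C8. C8 and C4 share a carbon-carbon double bond, drawn cis: C6 on C8 and the phenyl ring on C4 stand on the same side of it. That phenyl ring carries two fluorine atoms, each meta to the ring carbon bonded to C4. The step breaks O9-C6 and forms N3-C4. C7-O9 rises to a double bond, and N3-C7 drops to a single bond. C6-C8 rises to a double bond, and C8-C4 drops to a single bond. The product is `[CH2:6]=[CH:8][C@H:4]([NH:3][C:7](=[O:9])C(F)(F)F)c1cc(F)cc(F)c1`: C4 is now a stereocentre bearing nitrogen, hydrogen, the difluorophenyl ring and a vinyl group that ends in C6, and C7 is an amide carbon with O9 as its carbonyl oxygen. The two barriers are taken from the reactant at its lowest located minimum; one level serves throughout, B3LYP-D3(BJ)/def2-SVP in the gas phase, for geometries and harmonic frequencies too; in this class one molecule passes through the saddle point. The energy that vibrations keep at absolute zero, the zero-point energy, differs between starting point and saddle point: that difference is added to the electronic barrier. A correction of -1.7 kcal/mol leads from this step's barrier of 34.1 kcal/mol in electronic energy to 32.4 kcal/mol with zero-point energy. Over 226 counted steps of the class: a median correction of -1.2 kcal/mol, -1.7 kcal/mol to -0.9 kcal/mol for four in five; this step's correction lies at the lower end of that range. On a further step of the class take 1.2 kcal/mol off the electronic barrier and keep a margin of 0.5 kcal/mol: that held in at least four of five counted steps. For this step the median correction gives 32.9 kcal/mol, the computed barrier 32.4 kcal/mol: a gap of 0.5 kcal/mol, inside the margin.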